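`[CH:2]#[N+:8][O-:1].CO[C:3]1=[CH:6]C(=O)CCC1>>CO[C@@:3]12CCCC(=O)[C@@H:6]1[O:1][N:8]=[CH:2]2`

`[CH:2]#[N+:8][O-:1].O=C1CCC[C:3](Cl)=[CH:6]1>>O=C1CCC[C@:3]2(Cl)[CH:2]=[N:8][O:1][C@H:6]12`

Read from left to right, both reactions drawn here are of one class: each is a 1,3-dipolar cycloaddition of a nitrile oxide to an alkene.

Same in both: the nitrile oxide is the parent one. C2 carries one hydrogen and a triple bond to N8, N8 is formally positive, and O1, on N8, is formally negative. Same again: the alkene partner is a cyclohexenone, a six-membered ring ketone with a C3-C6 double bond. C6 carries one hydrogen and is joined to the ketone carbon; three methylene groups link that carbon round the ring to C3.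

Two bonds form: C2-C3 and O1-C6. None breaks as drawn. C3-C6 drops to a single bond. C2-N8 is triple in the nitrile oxide and double in the product.

The one change is the group on C3: a methoxy group in the methoxy member, a chlorine atom in the chloro member. It sits directly on an atom of the new C2-C3 bond and stays there in the product.

Each product is a fused bicycle. The six-membered ketone ring shares C3-C6 with a new five-membered ring made of C2, N8, O1, C6 and C3.

All barriers here are electronic energies in the gas phase; two barriers that lie 1.0 kcal/mol or less apart count as too close to call; one set of geometries, from B3LYP-D3(BJ)/def2-SVP, serves both levels; for either member a barrier is the height above the separated molecules. For the methoxy member the barrier at B3LYP-D3(BJ)/def2-SVP is 18.7 kcal/mol, for the chloro member it is 14.1 kcal/mol, a gap of 4.6 kcal/mol with the chloro member as the lower. At ωB97M-V/def2-TZVP the calculation gives 23.8 kcal/mol for the methoxy member and 19.2 kcal/mol for the chloro member; the chloro member's is the lower by 4.6 kcal/mol. The methoxy member's barrier moves by +5.1 kcal/mol from B3LYP-D3(BJ)/def2-SVP to ωB97M-V/def2-TZVP, the chloro member's by +5.1 kcal/mol: taken as the chloro member's barrier less the methoxy member's, the gap is -4.6 kcal/mol before the change and after, no move to the tenth. Taking the counted pairs of the class together, 781 pairs of 884 reactions, a gap moves by 0.3 kcal/mol in the median where a barrier moves by 4.8 kcal/mol (sizes alone), and by 0.6 kcal/mol or less in eight pairs of ten; among the 445 pairs with a called gap at B3LYP-D3(BJ)/def2-SVP the order is the same at ωB97M-V/def2-TZVP for 409, the other way round for none and too close to call for 36; the count holds this pair too. Where a further pair of the class comes in, the gap at ωB97M-V/def2-TZVP is usually found within 0.6 kcal/mol of the gap at B3LYP-D3(BJ)/def2-SVP; a barrier by itself moves by 4.8 kcal/mol in the median, at least twice as far as a gap (0.3 kcal/mol); these numbers are on the change of level alone, not on how true either level is. With 0.0 kcal/mol, the move of this pair's gap lies within the 0.6 kcal/mol that eight of ten keep; the chloro member has the lower barrier at B3LYP-D3(BJ)/def2-SVP and at ωB97M-V/def2-TZVP alike: the order holds.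

How often such an estimate holds was counted on some computed cases of the class; for further cases it may hold less often.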